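`C[C:6]#[N+:7][CH2-:8].C/[CH:4]=[CH:1]\C(F)(F)F>>C[C:6]1=[N:7][CH2:8][C@H:1](C(F)(F)F)[C@@H:4]1C`

`C[C:6]#[N+:7][CH2-:8].C/[CH:4]=[CH:1]\CC#N>>C[C:6]1=[N:7][CH2:8][C@@H:1](CC#N)[C@H:4]1C`

Taken from left to right as drawn, each of the two reactions is a 1,3-dipolar cycloaddition of a nitrile ylide to an alkene.

The trifluoromethyl member and the cyanomethyl member start from one and the same nitrile ylide: a methyl group on C6, C6 joined to N7, and a methylene end, C8, on N7. The partner in each case is an alkene whose two double-bonded carbons are C4 and C1, and C4 carries a methyl group. The right-hand side of each reaction is one molecule, with a five-membered ring of four carbons and one nitrogen. Two new bonds close that ring: C6-C4 forms and C8-C1 forms. C4-C1 drops to a single bond. The triple bond of the ylide stands as a carbon-nitrogen double bond in the ring. No pair of atoms bonded on the left-hand side comes apart on the right.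

The one group that is changed stands on C1, an atom whose bonds change. On the left-hand side C1 is an alkene carbon; on the right-hand side it is a ring carbon between C8 and C4. The trifluoromethyl member has its trifluoromethyl group directly on C1 on both sides. The cyanomethyl member has a methylene carbon on C1, and the cyano group sits on that methylene, one atom further off.

The four numbers rest on the structures optimised at B3LYP-D3(BJ)/def2-SVP; either member's reaction energy is a difference between the separate, relaxed molecules of the two sides: right-hand side less left-hand side; the reaction energies compared are electronic ones, for the gas phase; lower means further towards the negative; at 1.0 kcal/mol or less apart, two reaction energies are too close to call.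

Taken at B3LYP/def2-SVP, the reaction energy is -66.2 kcal/mol in the trifluoromethyl member's case and -63.6 kcal/mol in the cyanomethyl member's; the two differ by 2.6 kcal/mol, with the trifluoromethyl member the lower.

At B3LYP-D3(BJ)/def2-SVP the trifluoromethyl member shows a reaction energy of -74.1 kcal/mol, the cyanomethyl member one of -72.0 kcal/mol; the difference comes to 2.1 kcal/mol, and the lower value belongs to the trifluoromethyl member.

Subtracting the trifluoromethyl member's reaction energy from the cyanomethyl member's gives the energy of a formal exchange: the cyanomethyl member's reaction forwards, the trifluoromethyl member's backwards.

The step from B3LYP/def2-SVP to B3LYP-D3(BJ)/def2-SVP changes the reaction energy of the trifluoromethyl member by -7.9 kcal/mol and that of the cyanomethyl member by -8.4 kcal/mol; the difference reads +2.6 kcal/mol at B3LYP/def2-SVP and +2.1 kcal/mol at B3LYP-D3(BJ)/def2-SVP and so changes by 0.5 kcal/mol.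

The count for this class covers 328 pairs built from 315 reactions: 0.7 kcal/mol is the median size of a difference's change, 7.4 kcal/mol that of a reaction energy's shift; in eight pairs out of ten the change is 1.3 kcal/mol or less; for the 192 pairs that can be ranked at B3LYP/def2-SVP, the ranking at B3LYP-D3(BJ)/def2-SVP is the same in 170, reversed in 2 and too close to call in 20; the pairs counted for the class include this pair.

On a further pair from this class, take the difference at B3LYP-D3(BJ)/def2-SVP to be its value at B3LYP/def2-SVP: within 1.3 kcal/mol of that value eight times out of ten; the lower member stays the lower in 170 of 192 pairs that can be ranked; single reaction energies are shifted at least twice as much, 7.4 kcal/mol against 0.7 kcal/mol in the median; what is measured is the change of level, not the error of either level.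

Held against that rule, this pair's difference changes by 0.5 kcal/mol, within the rule's 1.3 kcal/mol; at B3LYP/def2-SVP as at B3LYP-D3(BJ)/def2-SVP, the lower reaction energy belongs to the trifluoromethyl member.

How often such an estimate holds was counted on some computed cases of the class; for further cases it may hold less often.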